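Take the bonds that have to be made and broken in `Fc1ccc([C:5]#[N+:3][N-:9][C:4]2=[C:7]([CH3:10])CCC2)cc1>>Fc1ccc(/[CH:5]=[N:3]/[N:9]=[C:4]2/CCC[C:7]2=[CH2:10])cc1`: you must form H10-C5 and break H10-C10. The step drawn here, read from left to right, is a [1,6] shift of hydrogen from a methyl group, cis to the dipole on the far carbon of the vinyl group, to the nitrile carbon of an N-vinyl nitrile imine, giving an azine. This shift is one of two rival steps of this nitrile imine, and this calculation does not show it to beat the other, ring closure to a 4H-pyrazole.

What are you looking at on the left? You have a neutral molecule with two formal charges side by side: N3 carries the plus and N9 the minus. C5 is tied to N3 by a triple bond, and its one other partner is a phenyl ring with fluorine para to C5. How many hydrogens does C5 have here? None. N9 is bonded to N3 and to C4. Where does C4 stand? It belongs to a five-membered ring of carbons, and its double bond in that ring is C7-C4. C7 bears the methyl group, whose carbon is C10, and H10 is one of the three hydrogens on C10.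

And on the right? The product has no formal charges. H10 has passed from C10 to C5, and C5 now carries the former H10 beside the fluorophenyl ring. N3-C5 is a double bond here, where the left side has a triple bond. C4-N9 rises to a double bond, and C7-C4 drops to a single bond. C10-C7 rises to a double bond. What is C10 now? It is a methylene end with two hydrogens, attached to the ring at C7 and lying outside it.

One set of geometries, optimised at B3LYP-D3(BJ)/def2-SVP, serves both levels; the comparison is of electronic energies in the gas phase; reaction energies are differences between the reactant and the product, each at its lowest located minimum. From B3LYP-D3(BJ)/def2-SVP to B3LYP-D3(BJ)/def2-TZVP this step's reaction energy goes from -21.9 kcal/mol to -23.4 kcal/mol: a shift of -1.5 kcal/mol. For this class (99 counted steps), the median shift is -1.4 kcal/mol and eight of ten fall between -1.9 kcal/mol and -0.7 kcal/mol; this step is among those counted and lies inside that span. As to a further step of the class, the class's rule gives that step's reaction energy at B3LYP-D3(BJ)/def2-TZVP as the one at B3LYP-D3(BJ)/def2-SVP less 1.4 kcal/mol, allowing 0.7 kcal/mol (how far that span reaches from its median); the margin tells how well the one level can stand in for the other in this class, not how accurate either is. Applied to this step, the rule turns -21.9 kcal/mol into -23.3 kcal/mol (less 1.4 kcal/mol); at B3LYP-D3(BJ)/def2-TZVP the calculation gives -23.4 kcal/mol; the difference, 0.1 kcal/mol, is inside the margin; without the median shift the two values lie 1.5 kcal/mol apart.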